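Let us start with what the board shows. Here is the benzyl member: `C/[N:3]=[CH:2]/[O:5][c:6]1ncc(Cc2ccccc2)cn1>>C[N:3]([CH:2]=[O:5])[c:6]1ncc(Cc2ccccc2)cn1`. C2 carries one hydrogen and stands between O5 and N3, N3 carries the methyl group, and O5 is bound to C6, the pyrimidine carbon with a ring nitrogen on each side. As drawn, C6-N3 forms and C6-O5 breaks, so the pyrimidine ring passes from O5 to N3. C2-N3 drops to a single bond, and O5-C2 rises to a double bond.

Beside it we write the 2-chlorophenyl member: `C/[N:3]=[CH:2]/[O:5][c:6]1ncc(-c2ccccc2Cl)cn1>>C[N:3]([CH:2]=[O:5])[c:6]1ncc(-c2ccccc2Cl)cn1`. The one change sits on the ring carbon straight across from C6. That carbon gains or loses no bond, and it stands next to no atom that does. In the benzyl member a methylene links that carbon to a phenyl ring. In the 2-chlorophenyl member a phenyl ring is bound there directly, with its chlorine on the carbon beside the point of attachment.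

The forecaster pictured the step as a substitution at an electron-poor ring carbon. It expected negative charge to build up in the pyrimidine ring at the transition state. It expected the conjugated and mildly withdrawing 2-chlorophenyl group to stabilise that transition state relative to the reactant. The forecaster argued that the benzyl group would slightly destabilise it. The forecaster reasoned that a group so remote from C6 would act only through the ring. It expected the 2-chlorophenyl member to have the lower barrier by a small margin.

Here the level is ωB97M-V/def2-TZVP//B3LYP-D3(BJ)/def2-SVP in the gas phase, energies are told in electronic energy and a barrier is measured from the reactant at its lowest located minimum, save where something else is named. On the direction of the effect, the blind forecast that the 2-chlorophenyl member would have the lower barrier holds: the barrier in electronic energy above the reactant at its lowest located minimum at ωB97M-V/def2-TZVP//B3LYP-D3(BJ)/def2-SVP in the gas phase for the 2-chlorophenyl member, 34.7 kcal/mol, is lower than that for the benzyl member, 36.4 kcal/mol. The blind forecast of 1.5 kcal/mol for the gap by which the 2-chlorophenyl member would lie below the other, both barriers taken in electronic energy above the reactant at its lowest located minimum at ωB97M-V/def2-TZVP//B3LYP-D3(BJ)/def2-SVP in the gas phase, came out 0.2 kcal/mol too small, which counts as a hit. Stated from the benzyl side, the barrier in electronic energy above the reactant at its lowest located minimum at ωB97M-V/def2-TZVP//B3LYP-D3(BJ)/def2-SVP in the gas phase of the benzyl member lies 1.7 kcal/mol above that of the 2-chlorophenyl member.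

Now we go to the transition states. The bond orders are of Wiberg's kind, in the IAO basis, at B3LYP-D3(BJ)/def2-SVP. We take C6-N3 and then C6-O5 in each member, asking how long each bond is and how far its bond order has moved. The two members are about the same in the C6-N3 distance, the C6-O5 distance, the share of its change in bond order that C6-N3 has made and the share of its change in bond order that C6-O5 has made, all at the transition state. Along the path, the transition state is central in both members. At the product end of the step, the reaction energy in electronic energy between the reactant and the product, each at its lowest located minimum at ωB97M-V/def2-TZVP//B3LYP-D3(BJ)/def2-SVP in the gas phase for the 2-chlorophenyl member, -24.2 kcal/mol, and that for the benzyl member, -23.8 kcal/mol, are about the same. One last pair of barriers goes on the board: the barrier in electronic energy above the reactant at its lowest located minimum at B3LYP-D3(BJ)/def2-SVP in the gas phase for the 2-chlorophenyl member, 33.6 kcal/mol, is lower than that for the benzyl member, 35.0 kcal/mol.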